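`Br[C:7]#[N+:4][O-:9].O=[N+]([O-])/[CH:3]=[CH:8]/C1CC1`

I start with the ring. Five atoms take part: C7, N4 and O9 from one molecule, C3 and C8 from the other. I write both down. The three-atom piece is `Br[C:7]#[N+:4][O-:9]`. It carries a bromine on C7, a formal positive charge on N4 and a formal negative charge on O9. The two-atom piece is `O=[N+]([O-])/[CH:3]=[CH:8]/C1CC1`. Here C3 bears the nitro group and C8 bears the cyclopropyl ring.

Now the product, `O=[N+]([O-])[C@@H:3]1[C:7](Br)=[N:4][O:9][C@H:8]1C1CC1`. I trace its ring: C3, C7, N4, O9, C8, and again C3. It is a ring of five atoms as drawn. The bromine is still on C7. The nitro group is still on C3. The cyclopropyl ring is still on C8.

I list what has to happen. C7-C3 forms. O9-C8 forms. Those are the two new bonds. C7-N4 is drawn triple at the start and double at the end. C3-C8 drops to a single bond. The formal charges on N4 and O9 are gone in the product.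

That leaves me with questions. Where along the path does the transition state lie? How high does it stand? Of the two new bonds, which has come further at the top? Does the path run in one stage, or is there a halt on the way?

I need conventions, and I fix them now. For the energies, the level is B3LYP-D3(BJ)/def2-SVP in the gas phase and the energies are given in electronic energy, unless something else is named; a barrier is counted from the complex of the two partners. For the bonding, the bond orders are of Wiberg's kind, in the IAO basis and the charges are IAO charges.

I take the number of stages as my opening question. In the calculation, the path has a single stage. I commit to that: I look for one summit.

Next, the summit itself. I want its place on the path. I also want the two gaps that must close, C7 to C3 and O9 to C8. There, 32% into the stretch of the path in which the bonds change, the electronic energy at B3LYP-D3(BJ)/def2-SVP in the gas phase stands at 14.0 kcal/mol above the complex of the two partners; C7-C3 is 2.24 Å long (bond order 0.26), O9-C8 is 2.31 Å long (0.22). Judging its place is the next task, and judged by how far the bond changes have come, the transition state is early. And the two new bonds against each other? Here C7-C3 and O9-C8 are about equally far along at the transition state.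

Now the height, stated as a barrier. The optimised structures give a barrier in electronic energy above the complex of the two partners at B3LYP-D3(BJ)/def2-SVP in the gas phase that comes to 14.0 kcal/mol. A second energy on the same geometries yields a barrier in electronic energy above the complex of the two partners at ωB97M-V/def2-TZVP//B3LYP-D3(BJ)/def2-SVP in the gas phase that comes to 16.3 kcal/mol.

I move on, past the summit. What I want to see now is each new bond at its own midpoint. For the carbon-carbon bond, C7-C3 is half changed at 47% of the stretch of the path in which the bonds change. For the oxygen-carbon bond, O9-C8 is half changed at 55% of that stretch.

One place is left, the product end. I look again at the same two distances and at the energy that goes with them. At that end, 96% into the stretch of the path in which the bonds change, the electronic energy at B3LYP-D3(BJ)/def2-SVP in the gas phase stands at 26.0 kcal/mol below the complex of the two partners; C7-C3 is 1.55 Å long (bond order 0.96), O9-C8 is 1.65 Å long (0.79).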